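What does the step `CC(=O)OC[SiH2:1][C:8](C)=[O:2]>>CC(=O)OC[SiH2:1][O:2][C:8]C` do to the bonds among Si1, C8 and O2, and how high is its barrier? The reactant `CC(=O)OC[SiH2:1][C:8](C)=[O:2]` has Si1 bonded to two hydrogens, to a methylene carbon that carries the ester oxygen of an acetate group, and to C8, the carbonyl carbon of an acetyl group, which also bears a methyl group and is double-bonded to O2. The step drawn here, read from left to right, is a 1,2-shift of silicon from carbon to oxygen in an acylsilane. In the reactant, O2 stands two bonds from Si1, along the chain through C8. The Si1-O2 bond forms and the Si1-C8 bond breaks. C8-O2 drops to a single bond. In the product `C[C:8][O:2][SiH2:1]COC(C)=O`, O2 bridges Si1 and C8. C8 is drawn there with two bonds, one to O2 and one to the methyl carbon, and is a carbene carbon.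

Nothing was optimised in a solvent model: the gas-phase geometries are kept, and the energy in such a model is computed on them as they are; barriers are told in electronic energy, at B3LYP-D3(BJ)/def2-SVP; barriers are heights above the reactant at its lowest located minimum. This step has a barrier of 36.0 kcal/mol in the gas phase and one of 37.2 kcal/mol in a conductor-like polarizable continuum model of acetonitrile; the shift with the change of medium is +1.2 kcal/mol. In the class as counted, 105 steps, the same change of medium shifts the barrier by +1.0 kcal/mol in the median, and by +0.2 kcal/mol to +1.7 kcal/mol in eight of ten; this step is one of the counted; it lies within that span. As for a further step of this class, add 1.0 kcal/mol to the value in the gas phase, and the result estimates that step's barrier in the conductor-like model of acetonitrile; the margin that goes with the estimate is 0.8 kcal/mol (so far does the span reach from its median); the margin is as wide as the shift scatters in the class and says nothing of a model's accuracy; more than half of the median shift is margin here (0.8 kcal/mol of 1.0 kcal/mol): the direction carries to a further step, the size much less so. Carried out on this step, the rule gives 36.0 kcal/mol plus 1.0 kcal/mol, that is 37.0 kcal/mol, while the conductor-like model of acetonitrile gives 37.2 kcal/mol; the two lie 0.2 kcal/mol apart, inside the margin; had nothing been added, 1.2 kcal/mol would lie between the two.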